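`O=[C:5]=[CH:7]Cl.N#Cc1cccc([CH:6]=[O:2])c1`

On the board we have two bonds to make: C7-C6 forms, and C5-O2 forms. Two bonds that are drawn double at the start also change: C7-C5 drops to a single bond, and C6-O2 drops to a single bond. Here is the chloro case in full, labels and all: `O=[C:5]=[CH:7]Cl.N#Cc1cccc([CH:6]=[O:2])c1>>N#Cc1cccc([C@@H:6]2[C@@H:7](Cl)[C:5](=O)[O:2]2)c1`. Let us walk around the product with a finger. C7 is tied to C6, C6 to O2, O2 to C5, and C5 back to C7. The drawn product carries a four-membered ring, with one oxygen in it and a carbonyl carbon in it. No atom leaves, and every atom of the two starting molecules ends up in that product.

Now the two molecules, one at a time. One brings C5 and C7, and the other brings C6 and O2. The ketene has C5 in the middle of its chain, with an unlabelled oxygen on one side and C7 on the other. That unlabelled oxygen stays on C5 throughout and ends up outside the ring, while O2 ends up inside it. The aldehyde is `N#Cc1cccc([CH:6]=[O:2])c1`, with C6 as its carbonyl carbon and O2 as its oxygen. Its benzene ring hangs on C6 and has a cyano group meta to the aldehyde group. This aldehyde is the same in all four members.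

Let us count neighbours, atom by atom. C5 starts with two, C7 and its own oxygen, and O2 becomes its third. C7 starts with three, C5, a hydrogen and the varied group, and C6 becomes its fourth. C6 starts with three, O2, a hydrogen and the benzene ring, and C7 becomes its fourth. O2 starts with C6 alone and ends with C6 and C5.

What differs from member to member is the group on C7. The chloro ketene is `O=[C:5]=[CH:7]Cl`, the methyl one is `C[CH:7]=[C:5]=O`, the fluoro one is `O=[C:5]=[CH:7]F`, and the bromo one is `O=[C:5]=[CH:7]Br`. The varied group therefore sits directly on a reacting atom, one of the two carbons that the new C7-C6 bond joins. In the chloro product, `N#Cc1cccc([C@H:6]2[O:2][C:5](=O)[C@@H:7]2Cl)c1`, we can see where it ends up: on the ring carbon C7, between C5 and C6. The other three products are drawn the same way, with only that group exchanged.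

As drawn, the members fall into two groups. The chloro, fluoro and bromo members each have a halogen atom bonded directly to C7, and those three atoms come from one column of the periodic table. The methyl member has a carbon atom in that place.

The drawings give us connections and nothing else, so let us write our questions on the board. How high is the climb from the separated molecules in each member? How long are the two new bonds at the transition state? How far have they come by then, and how evenly? And what happens to the energy of the whole reaction from one member to the next?

We need energies now. What follows is electronic energy at ωB97M-V/def2-TZVP on geometries from B3LYP-D3(BJ)/def2-SVP in the gas phase wherever nothing else is named, with each barrier counted from the separated molecules. For the climb itself, in rising order of the barrier in electronic energy above the separated molecules at ωB97M-V/def2-TZVP//B3LYP-D3(BJ)/def2-SVP in the gas phase: the fluoro member, 11.7 kcal/mol; the chloro member, 16.9 kcal/mol; the bromo member, 18.6 kcal/mol; the methyl member, 23.0 kcal/mol. The series covers a range of 11.3 kcal/mol between the lowest and the highest value of the barrier in electronic energy above the separated molecules at ωB97M-V/def2-TZVP//B3LYP-D3(BJ)/def2-SVP in the gas phase in the series. The energies from the geometry optimisations cover a range of 10.1 kcal/mol between the lowest and the highest value of the barrier in electronic energy above the separated molecules at B3LYP-D3(BJ)/def2-SVP in the gas phase in the series.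

Now the transition states, and let us take one quantity at a time. How long is C5-O2 at the saddle point in each member? In rising order of the length of C5-O2 at the transition state: the bromo member, 1.63 Å, and the methyl member, 1.64 Å, and the chloro member, 1.66 Å, about the same; the fluoro member, 1.76 Å. And what about the other new bond? Here we find C7-C6 measuring 2.57 Å at the transition state of the chloro member and C7-C6 measuring 2.55 Å at the transition state of the methyl member. The remaining two members give C7-C6 measuring 2.57 Å at the transition state of the fluoro member and C7-C6 measuring 2.54 Å at the transition state of the bromo member.

Distances are one way to look at a saddle point, and bond orders are another. Here the bond orders are of Wiberg's kind, in the IAO basis, at B3LYP-D3(BJ)/def2-SVP. Let us go through the members in the order we drew them. For the chloro ketene, on average the two forming bonds stand at 36% of their change in bond order at the transition state of the chloro member. Which of the two new bonds has come further there? At the transition state of the chloro member, C7-C6 is less advanced than C5-O2. We also read a synchronicity of 0.58 at the transition state of the chloro member, and the transition state of the chloro member is early.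

The methyl case goes on the board next. In that member, on average the two forming bonds stand at 40% of their change in bond order at the transition state of the methyl member. The same question has a plain answer here: C5-O2 is further along than C7-C6 at the transition state of the methyl member. Alongside it stands a synchronicity of 0.64 at the transition state of the methyl member, and the transition state of the methyl member is central.

Moving to the fluoro ketene, on average the two forming bonds stand at 30% of their change in bond order at the transition state of the fluoro member. The calculation assigns it a synchronicity of 0.63 at the transition state of the fluoro member, and the transition state of the fluoro member is early.

That leaves the bromo ketene, where on average the two forming bonds stand at 38% of their change in bond order at the transition state of the bromo member. For the two new bonds, at the transition state of the bromo member, C5-O2 is further along than C7-C6. The optimised structure has a synchronicity of 0.59 at the transition state of the bromo member, and the transition state of the bromo member is early.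

One question remains on the board, and it concerns the two ends of the arrow, the separate starting molecules and the separate product. In rising order of the reaction energy in electronic energy between the separate, relaxed molecules of the two sides at ωB97M-V/def2-TZVP//B3LYP-D3(BJ)/def2-SVP in the gas phase: the fluoro member, -41.6 kcal/mol; the chloro member, -34.7 kcal/mol; the bromo member, -33.3 kcal/mol; the methyl member, -32.1 kcal/mol. Does the reaction energy go along with the barrier here? Among the four members, the reaction energy between the separate, relaxed molecules of the two sides rises with the barrier in electronic energy above the separated molecules at ωB97M-V/def2-TZVP//B3LYP-D3(BJ)/def2-SVP in the gas phase.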